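`Clc1ccc([N:6]=[N+:4]=[N-:7])cc1.C[C:8]#[CH:1]`

Notes to self on this azide and alkyne series. One position varies: the group on C8 of the alkyne, and four groups are tried there: methyl, methylthio, 2-thienyl and ethyl.

Start from the methyl member as drawn: `Clc1ccc([N:6]=[N+:4]=[N-:7])cc1.C[C:8]#[CH:1]>>C[c:8]1[n:7][n:4][n:6](-c2ccc(Cl)cc2)[cH:1]1`. The azide is `[N-:7]=[N+:4]=[N:6]c1ccc(Cl)cc1` in all four members. Its three nitrogens form a chain, N6, N4, N7, with the chlorophenyl ring on N6, while N7 is bonded to N4 alone. The alkyne partner changes from member to member: `[CH:1]#[C:8]C` for methyl, `[CH:1]#[C:8]SC` for methylthio, `[CH:1]#[C:8]c1cccs1` for 2-thienyl and `[CH:1]#[C:8]CC` for ethyl. In each of them C1 carries a hydrogen and C8 carries the group that varies.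

What all four share is the pair of new bonds. N6-C1 forms, and N7-C8 forms. No bond is drawn as breaking. The methyl product is `C[c:8]1[cH:1][n:6](-c2ccc(Cl)cc2)[n:4][n:7]1`, and its new ring has five atoms, three nitrogens and two carbons. Going round that ring, the atoms run N6, N4, N7, C8, C1 and then back to N6. The chlorophenyl ring stays on N6 throughout, and N4 stays in the middle of the nitrogen chain.

Now the place of the difference. The varied group sits directly on C8, one of the reacting atoms, and in the product that carbon is the ring neighbour of N7. C1, the other reacting carbon, has the same hydrogen in every member. The azide end of each reaction is identical, as drawn, down to the last atom.

Sorting by the atom bonded to C8 gives two kinds of member. In methyl, ethyl and 2-thienyl that atom is a carbon; in methylthio it is a sulfur, and that sulfur carries a methyl group. The carbon-linked three split again. Methyl and ethyl are open saturated groups that differ by one methylene unit. The 2-thienyl group is a five-membered ring holding a sulfur, with one ring carbon between that sulfur and C8. Sulfur therefore appears in two members, at two different distances from the reacting carbon.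

The open questions, for later me: how high is the barrier in each member, and how wide is the spread? What else changes from one member to the next along with it? How far have the new bonds come at the transition state, and do they come evenly? Which of the two distances goes with the barrier, and in what direction?

Conventions, to keep them straight: What follows is electronic energy at ωB97M-V/def2-TZVP on geometries from B3LYP-D3(BJ)/def2-SVP in the gas phase, with each barrier counted from the separated molecules, wherever nothing else is named. Also, bond orders are Wiberg bond orders in the IAO basis, at B3LYP-D3(BJ)/def2-SVP.

Barriers, taken in pairs. Methyl and methylthio go side by side: the barrier in electronic energy above the separated molecules at ωB97M-V/def2-TZVP//B3LYP-D3(BJ)/def2-SVP in the gas phase for the methyl member, 20.9 kcal/mol, is higher than that for the methylthio member, 18.8 kcal/mol. The other pair is 2-thienyl and ethyl: the barrier in electronic energy above the separated molecules at ωB97M-V/def2-TZVP//B3LYP-D3(BJ)/def2-SVP in the gas phase for the 2-thienyl member, 19.8 kcal/mol, and that for the ethyl member, 20.2 kcal/mol, are about the same. Across all four, the calculation has a range of 2.1 kcal/mol between the lowest and the highest value of the barrier in electronic energy above the separated molecules at ωB97M-V/def2-TZVP//B3LYP-D3(BJ)/def2-SVP in the gas phase in the series. Beside it stands a range of 1.8 kcal/mol between the lowest and the highest value of the barrier in electronic energy above the separated molecules at B3LYP-D3(BJ)/def2-SVP in the gas phase in the series.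

Does the reaction energy go along with the barrier? In rising order of the reaction energy in electronic energy between the separate, relaxed molecules of the two sides at ωB97M-V/def2-TZVP//B3LYP-D3(BJ)/def2-SVP in the gas phase: the 2-thienyl member, -71.7 kcal/mol, and the ethyl member, -71.2 kcal/mol, and the methylthio member, -71.0 kcal/mol, and the methyl member, -70.8 kcal/mol, about the same.

How far along is the reaction at the saddle point? The transition state is early in all four members. Bond by bond, the two forming bonds have made 23% of their change in bond order on average at the transition state of the methyl member, and the two forming bonds have made 23% of their change in bond order on average at the transition state of the methylthio member. Likewise, the two forming bonds have made 22% of their change in bond order on average at the transition state of the 2-thienyl member, and the two forming bonds have made 22% of their change in bond order on average at the transition state of the ethyl member.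

How evenly do N6-C1 and N7-C8 change in each member? At the transition state of the methyl member, N7-C8 and N6-C1 are about equally far along, and N7-C8 and N6-C1 are about equally far along at the transition state of the ethyl member. For the two members with sulfur, at the transition state of the 2-thienyl member, N6-C1 and N7-C8 are about equally far along, and at the transition state of the methylthio member, N6-C1 and N7-C8 are about equally far along. As a single figure, the optimised structures carry a synchronicity of 0.97 at the transition state of the methyl member and a synchronicity of 0.96 at the transition state of the ethyl member. Beside these stand a synchronicity of 0.97 at the transition state of the 2-thienyl member and a synchronicity of 0.95 at the transition state of the methylthio member.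

That leaves the distances, one new bond at a time. Does the length of N6-C1 at the transition state go along with the barrier? In rising order of the length of N6-C1 at the transition state: the methylthio member, 2.15 Å, and the 2-thienyl member, 2.17 Å, about the same; the methyl member, 2.21 Å, and the ethyl member, 2.22 Å, about the same. Among the four members, in every pair that differs in both, the lower barrier in electronic energy above the separated molecules at ωB97M-V/def2-TZVP//B3LYP-D3(BJ)/def2-SVP in the gas phase goes with the shorter N6-C1 distance at the transition state. The other new bond comes next. In rising order of the length of N7-C8 at the transition state: the ethyl member, 2.14 Å, and the methyl member, 2.15 Å, about the same; the 2-thienyl member, 2.23 Å, and the methylthio member, 2.23 Å, about the same. Among the four members, in every pair that differs in both, the lower barrier in electronic energy above the separated molecules at ωB97M-V/def2-TZVP//B3LYP-D3(BJ)/def2-SVP in the gas phase goes with the longer N7-C8 distance at the transition state.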